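`N#C[c:3]1[cH:4][cH:7]o[cH:8]1.c1csc([CH:9]=[O:5])c1>>N#C[C:3]1=[CH:4][C@@H:7]2O[C@H:8]1[C@H:9](c1cccs1)[O:5]2`

`CO[c:3]1[cH:4][cH:7]o[cH:8]1.c1csc([CH:9]=[O:5])c1>>CO[C:3]1=[CH:4][C@H:7]2O[C@@H:8]1[C@@H:9](c1cccs1)[O:5]2`

Each of the two reactions drawn here, read from left to right, is a hetero-Diels-Alder reaction of a diene with a heterodienophile.

Single change between the two: the group on C3, a cyano group in the cyano member and a methoxy group in the methoxy member. In each member the diene is a furan carrying that group on C3, with the ring running C8, C3, C4, C7 and the ring oxygen joining C7 to C8. The partner is the same molecule in both, a thiophene ring with an aldehyde group, whose carbon is C9 and whose oxygen is O5. Two bonds form: C8-C9 and C7-O5. No bond breaks as drawn. C9-O5 drops to a single bond. In the furan, C3-C4 rises to a double bond, while C8-C3 and C4-C7 each drop to a single bond. Note the position: the varied group sits on C3, which takes neither new bond but is directly attached to C8, one end of C8-C9. C3 is two bonds from C7. Products: a bridged bicycle in each member. A six-membered ring runs C8, C3, C4, C7, O5, C9; the furan oxygen bridges C7 and C8, the thiophene ring sits on C9, and the cyano or methoxy group stays on C3, now part of the double bond to C4.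

Both kinds of energy rest on the geometries computed at B3LYP-D3(BJ)/def2-SVP, and the harmonic frequencies are computed there too; the two barriers have the same kind of zero: the separated molecules; which barrier is the lower is said only for gaps over 1.0 kcal/mol; the level B3LYP-D3(BJ)/def2-SVP and the gas phase apply to every barrier here; to get the zero-point-corrected energy, the harmonic vibrations' zero-point energy is added to the electronic energy.

In electronic energy one finds a barrier of 27.0 kcal/mol for the cyano member and of 19.1 kcal/mol for the methoxy member: the methoxy member has the lower barrier, by 7.9 kcal/mol.

The barriers in the zero-point-corrected energy are 28.2 kcal/mol for the cyano member and 20.6 kcal/mol for the methoxy member: the methoxy member has the lower barrier, by 7.6 kcal/mol.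

The change from electronic energy to the zero-point-corrected energy moves the cyano member's barrier by +1.2 kcal/mol and the methoxy member's by +1.5 kcal/mol; the gap between the two, counted as the methoxy member's barrier less the cyano member's, changes from -7.9 kcal/mol to -7.6 kcal/mol, by 0.3 kcal/mol.

Taking the counted pairs of the class together, 509 pairs of 516 reactions, the median size of a barrier's move is 2.1 kcal/mol, that of a gap's move 0.2 kcal/mol; 0.4 kcal/mol or less is the move of eight gaps in ten; of the 357 pairs whose gap is called in electronic energy, the order in the zero-point-corrected energy is the same in 344, the reverse in none and too close to call in 13; the count takes in this pair too.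

Should a further pair of this class come up, the estimate of the gap in the zero-point-corrected energy is the gap in electronic energy, to within 0.4 kcal/mol in eight cases of ten; the barriers themselves move at least twice as far: 2.1 kcal/mol in the median against 0.2 kcal/mol; what is counted is what the change of the kind of energy does to a pair's gap, not the error of the harmonic treatment.

This pair's gap moves by 0.3 kcal/mol, within the allowance of 0.4 kcal/mol; the pair's order holds: the methoxy member has the lower barrier in electronic energy and in the zero-point-corrected energy.

How often such an estimate holds was counted on some computed cases of the class; for further cases it may hold less often.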